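Note to self, one step: `Cc1cccc(C)c1N([C:2](c1cc2ccccc2cc1)=[CH2:5])C(=O)CCl.[N:4](C)([CH2:1])C>>c1(C)cccc(c1N([C:2]([CH2:5][CH2:1][N:4](C)C)c1ccc2c(c1)cccc2)C(=O)CCl)C`.

The forecaster thought of an electron-rich radical meeting a substituted styrene. It reasoned that the nitrogen lone pair would donate into the singly occupied orbital of the dimethylaminomethyl radical.

The step is an attack of a carbon radical on the methylene carbon of a vinyl arene.

C2 carries the naphthyl ring and the amide nitrogen, and C5 is the methylene end. That nitrogen also bears the chloroacetyl group and the dimethylphenyl group. In the radical partner, C1 is the carbon joined to N4.

The forecaster argued that the unpaired electron left on C2 would be well stabilised, since that site should be benzylic and should carry the amide nitrogen. The forecaster judged that the chloroacetyl group would make this nitrogen somewhat electron-poor, and that the alkene should then suit a nucleophilic radical. The forecaster thought the attacking radical would be less reactive than a simple alkyl radical because its own nitrogen should stabilise it, and that this would raise the barrier slightly. Polar assistance from charge transfer into the aryl alkene should lower it again. The forecaster reasoned that a clearly exothermic step would have an early transition state with a long forming bond. It argued that the dispersion contact with the aromatic substrate would be partly lost at the transition state, and that this should add to the barrier.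

For the numbers, the scale is gas-phase electronic energy, from the complex of the two partners. The source of energies and geometries is a neural network potential, OrbMol v2.

How high is the climb? The calculation returns a 7.4 kcal/mol barrier. The blind guess of 7.0 kcal/mol for the barrier turned out 0.4 kcal/mol too low. Next comes a reaction energy that comes to -20.8 kcal/mol between the two end minima. The barrier is counted from one conformer and arrangement of the partners, and a lower one is not ruled out.

Now the bonds. C5-C2 becomes a single bond, drawn double in the reactant and single in the product. Across the three pictures the alkene bond has a C5-C2 distance of 1.33 Å in the path's first minimum, C5-C2 measuring 1.36 Å at the saddle point and C5-C2 measuring 1.49 Å at the path's product end. On the nitrogen side, the radical partner shows N4-C1 measuring 1.37 Å at the path's reactant end, N4-C1 measuring 1.36 Å at the transition state and N4-C1 measuring 1.45 Å at the product end of the path.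

In the reactants C5 and C1 are unbonded, and C5-C1 forms in this step. The product holds C5-C1 measuring 1.54 Å at the path's end. At the transition state the computed structure has a C5-C1 distance of 2.39 Å at the saddle point, and the guess of 2.30 Å for C5-C1 turned out 0.09 Å too short. The potential stands in for ωB97M-V with def2-TZVPD.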